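What does the barrier of this step come to in the two calculations, and what allowance belongs on a next step of its class?

Let us start from the drawing: `COC(=O)C[C@@:7]1([Br:1])[N:2]=[N:5]1>>COC(=O)C[C:7][Br:1].[N:2]#[N:5]`. C7, the reacting carbon, bears the bromine atom Br1 and a methylene carbon, and that methylene carbon is joined to the carbonyl carbon of a methyl ester. The step drawn here, read from left to right, is a loss of dinitrogen from a diazirine to a carbene. The reactant `COC(=O)C[C:7]1([Br:1])[N:2]=[N:5]1` holds a three-membered ring of C7, N2 and N5, with a double bond between the two nitrogens. C7-N2 breaks and C7-N5 breaks in the same step, which opens that ring. New are dinitrogen, `[N:2]#[N:5]`, with a triple bond between N2 and N5, and `COC(=O)C[C:7][Br:1]`, in which C7 bears two bonds, to Br1 and to the methylene carbon.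

Gas phase, electronic energies, barriers from the reactant at its lowest located minimum; the geometries come from B3LYP-D3(BJ)/def2-SVP. This step's barrier reads 35.3 kcal/mol at B3LYP/def2-SVP and 34.6 kcal/mol at B3LYP-D3(BJ)/def2-SVP, a move by -0.7 kcal/mol. Its class, 57 steps computed alike, has a median of -0.2 kcal/mol for that change, with eight of ten from -0.9 kcal/mol to +0.7 kcal/mol: this step lies inside that span. A small median move, -0.2 kcal/mol: the allowance is what to mind; for a next step computed alike expect the barrier at B3LYP-D3(BJ)/def2-SVP within 0.9 kcal/mol of its barrier at B3LYP/def2-SVP plus the class's median: the sum lay that near in eight of ten or more of the steps counted. Left as it stands, this step's 35.3 kcal/mol at B3LYP/def2-SVP lies 0.7 kcal/mol from its barrier at B3LYP-D3(BJ)/def2-SVP; once the median is added the distance is 0.5 kcal/mol (the sum: 35.1 kcal/mol): within the allowance. None of the 57 steps counted is this step.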